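The trimethylsiloxy member: `C[Si](C)(C)O[C@H:9](C)[C:5](=O)[N:1]=[N+:7]=[N-:4]>>C[Si](C)(C)O[C@H:9](C)[N:1]=[C:5]=O.[N:7]#[N:4]`. The methoxymethyl member: `COC[C@H:9](C)[C:5](=O)[N:1]=[N+:7]=[N-:4]>>COC[C@H:9](C)[N:1]=[C:5]=O.[N:7]#[N:4]`. One class holds both reactions shown: taken from left to right as drawn, either one is a Curtius rearrangement.

Same in both: the left-hand side is one molecule, with C9 bonded to C5, C5 double-bonded to oxygen, and the azide chain N1, N7, N4 attached to C5 through N1. C9 also carries a methyl group and a hydrogen. The right-hand side is two molecules: an isocyanate, with N1 on C9 and C5 between N1 and the oxygen, and dinitrogen, made of N7 and N4.

Bond bookkeeping, once for both members. C9-N1 forms. C9-C5 breaks. N1-N7 breaks. C5-N1, single on the left-hand side, rises to a double bond. N7-N4 is double on the left-hand side and triple on the right-hand side.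

One group differs, and it is on C9. In the trimethylsiloxy member, C9 carries the trimethylsiloxy group through its oxygen, with the silicon on that oxygen. In the methoxymethyl member, C9 carries the methoxymethyl group through its methylene carbon, with the methoxy oxygen on that carbon. On both sides of each reaction the changed group sits directly on an atom whose bonds change: on C9, bonded to C5 on the left-hand side and to N1 on the right-hand side.

For both members the reaction energy is taken between the separate, relaxed molecules of the two sides, right-hand side less left-hand side; lower means more negative or less positive, and a lower member is named only where the two differ by more than 1.0 kcal/mol; the structures of reactants and products were optimised once, in the gas phase, and both media use them; what is compared throughout is the electronic reaction energy at B3LYP-D3(BJ)/def2-SVP. The trimethylsiloxy member has a reaction energy of -48.5 kcal/mol in the gas phase, the methoxymethyl member one of -46.1 kcal/mol; the difference comes to 2.4 kcal/mol, and the lower value belongs to the trimethylsiloxy member. The trimethylsiloxy member's reaction energy in a conductor-like polarizable continuum model of toluene amounts to -48.4 kcal/mol, the methoxymethyl member's to -46.0 kcal/mol: a difference of 2.4 kcal/mol, and the trimethylsiloxy member lies lower. The difference, the methoxymethyl member's reaction energy less the trimethylsiloxy member's, is itself a reaction energy: that of a formal exchange, the methoxymethyl member's reaction run forwards and the trimethylsiloxy member's run backwards. As the medium changes, the trimethylsiloxy member's reaction energy shifts by +0.1 kcal/mol, the methoxymethyl member's by +0.1 kcal/mol: the difference stays at +2.4 kcal/mol, the same to the tenth. The count for this class covers 297 pairs built from 203 reactions: one reaction energy shifts by 0.3 kcal/mol and a pair's difference by 0.2 kcal/mol (median sizes); in eight pairs out of ten the difference changes by 0.5 kcal/mol at most; for the 148 pairs that can be ranked in the gas phase, the ranking in the conductor-like model of toluene is the same in 139, reversed in none and too close to call in 9; this pair was itself counted. If a further pair from the class is to be judged, estimate the difference in the conductor-like model of toluene by the one in the gas phase; eight times out of ten the two lie within 0.5 kcal/mol; of the 148 ranked pairs the ranking survives in 139; for a single reaction energy the median shift is 0.3 kcal/mol, above the difference's 0.2 kcal/mol yet under two times that; whether the continuum model is right in itself, these counts do not say. In this pair the difference is the same to the tenth at both settings, within the rule's 0.5 kcal/mol; the ranking is the same both times: the trimethylsiloxy member lies lower in the gas phase and in the conductor-like model of toluene.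

How often such an estimate holds was counted on some computed cases of the class; for further cases it may hold less often.

B3LYP-D3(BJ)/def2-SVP puts the gas-phase reaction energies too high: on the same geometries ωB97M-V/def2-TZVP gives -58.8 kcal/mol for the trimethylsiloxy member and -55.1 kcal/mol for the methoxymethyl member.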